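Start with what sits on the reacting atoms. In `CC(=O)[C:2]#[N+:3][O-:8]` the carbon C2 carries an acetyl group on one side and is triply bonded to N3 on the other; N3 has a formal positive charge and its neighbour O8 a formal negative one. In `c1cncc([C:4]#[CH:9])c1` the alkyne carbon C4 carries a pyridine ring, attached through the ring carbon next but one to the nitrogen, and C9 is the terminal carbon with one hydrogen. The product `CC(=O)[c:2]1[n:3][o:8][c:4](-c2cccnc2)[cH:9]1` is a ring of five atoms as drawn, with the acetyl group still on C2, the pyridine ring still on C4 and the hydrogen still on C9.

Two new bonds are needed to get there. C2-C9 forms, which ties the acetyl-bearing carbon to the unsubstituted end of the alkyne. O8-C4 forms, which ties the oxygen to the carbon with the pyridine ring. In the drawn structures the formal charges on N3 and O8 are gone in the product. At the saddle point the reacting atoms C2, N3, O8, C4 and C9 form a ring of five atoms.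

For anyone who wants to use a number like this, the practical questions are plain ones. How high is the barrier for bringing these two molecules through that saddle point? And what happens to the figure when the same optimised structures are handed to another level? The saddle point and the minima on both sides were optimised once, at B3LYP-D3(BJ)/def2-SVP in the gas phase, and each of the other levels is a single point on those structures. As a convention, energies are given in electronic energy at B3LYP-D3(BJ)/def2-SVP in the gas phase, unless something else is named, and a barrier is counted from the separated molecules.

The shifts come ahead of the barriers, starting with the levels whose names stand closest to the geometry's own. In electronic energy in the gas phase, the change from B3LYP-D3(BJ)/def2-SVP to B3LYP/def2-SVP//B3LYP-D3(BJ)/def2-SVP raises the barrier, counted from the separated molecules, by 5.2 kcal/mol. With the other basis set under the same name, in electronic energy in the gas phase, the change from B3LYP-D3(BJ)/def2-SVP to B3LYP/6-31G(d)//B3LYP-D3(BJ)/def2-SVP raises the barrier, counted from the separated molecules, by 3.6 kcal/mol (this shift includes the effect of dropping the dispersion correction). Next in line, in electronic energy in the gas phase, the change from B3LYP-D3(BJ)/def2-SVP to PBE0-D3(BJ)/def2-SVP//B3LYP-D3(BJ)/def2-SVP moves the barrier, counted from the separated molecules, by 0.3 kcal/mol, which counts as about the same. Then, in electronic energy in the gas phase, the change from B3LYP-D3(BJ)/def2-SVP to M06-2X/def2-TZVP//B3LYP-D3(BJ)/def2-SVP raises the barrier, counted from the separated molecules, by 7.5 kcal/mol. For the remaining level, in electronic energy in the gas phase, the change from B3LYP-D3(BJ)/def2-SVP to ωB97X-D/6-311+G(d,p)//B3LYP-D3(BJ)/def2-SVP raises the barrier, counted from the separated molecules, by 6.3 kcal/mol.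

Now the barriers themselves, in the same order. The geometry's own level yields a barrier of 4.4 kcal/mol in electronic energy above the separated molecules at B3LYP-D3(BJ)/def2-SVP in the gas phase. The single point that comes next returns a barrier of 9.6 kcal/mol in electronic energy above the separated molecules at B3LYP/def2-SVP//B3LYP-D3(BJ)/def2-SVP in the gas phase. After it stands a barrier of 8.0 kcal/mol in electronic energy above the separated molecules at B3LYP/6-31G(d)//B3LYP-D3(BJ)/def2-SVP in the gas phase. The calculation then finds a barrier of 4.7 kcal/mol in electronic energy above the separated molecules at PBE0-D3(BJ)/def2-SVP//B3LYP-D3(BJ)/def2-SVP in the gas phase. The next entry is a barrier of 11.9 kcal/mol in electronic energy above the separated molecules at M06-2X/def2-TZVP//B3LYP-D3(BJ)/def2-SVP in the gas phase. The list closes with a barrier of 10.7 kcal/mol in electronic energy above the separated molecules at ωB97X-D/6-311+G(d,p)//B3LYP-D3(BJ)/def2-SVP in the gas phase.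

What does the ring closure give back once both bonds are made? Computed for the geometry's own level is a -85.4 kcal/mol reaction energy in electronic energy between the separate, relaxed molecules of the two sides at B3LYP-D3(BJ)/def2-SVP in the gas phase. The two single points that share its name give a -79.6 kcal/mol reaction energy in electronic energy between the separate, relaxed molecules of the two sides at B3LYP/def2-SVP//B3LYP-D3(BJ)/def2-SVP in the gas phase and a -83.2 kcal/mol reaction energy in electronic energy between the separate, relaxed molecules of the two sides at B3LYP/6-31G(d)//B3LYP-D3(BJ)/def2-SVP in the gas phase. Then comes a -93.2 kcal/mol reaction energy in electronic energy between the separate, relaxed molecules of the two sides at PBE0-D3(BJ)/def2-SVP//B3LYP-D3(BJ)/def2-SVP in the gas phase. The other two are a -85.2 kcal/mol reaction energy in electronic energy between the separate, relaxed molecules of the two sides at M06-2X/def2-TZVP//B3LYP-D3(BJ)/def2-SVP in the gas phase and a -86.4 kcal/mol reaction energy in electronic energy between the separate, relaxed molecules of the two sides at ωB97X-D/6-311+G(d,p)//B3LYP-D3(BJ)/def2-SVP in the gas phase.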